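Which bonds have to change in `c1ccc([C:3]2=[CH:9]CCC[C@H:8]2[N:1]=[N+:4]=[N-:5])nc1>>c1ccc([C:3]2=[CH:8]CCC[C@@H:9]2[N:5]=[N+:4]=[N-:1])nc1`, and what sits at the atoms that carry them?

The bond to make is N5-C9, and the bond to break is N1-C8. The step drawn here, read from left to right, is a [3,3]-sigmatropic shift of an allylic azide (Winstein rearrangement). The two sides of this step are mirror images of one molecule, which a drawing without stereo marks does not show: the step is degenerate.

Take the left side first, `c1ccc([C:3]2=[CH:9]CCC[C@H:8]2[N:1]=[N+:4]=[N-:5])nc1`. Its ring is a cyclohexene of six carbons: C3, C9, C8 and three methylene groups. The ring double bond lies between C3 and C9. C3 bears no hydrogen; it carries a pyridyl group, joined through the pyridine carbon next to the pyridine nitrogen. C9 bears one hydrogen. C8, the stereocentre of this side, is bonded to C3 and bears one hydrogen and the azide group, attached through N1. The azide chain runs from N1 to N4, the central nitrogen with a formal positive charge, and then to N5, the terminal nitrogen with a formal negative charge. N5 and C9 are the two atoms that have to meet, and they are not yet bonded on this side.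

Now the right side, `c1ccc([C:3]2=[CH:8]CCC[C@@H:9]2[N:5]=[N+:4]=[N-:1])nc1`. N5 is the attached end of the azide here, bonded to C9, and N1 has left C8 to become the terminal nitrogen, with the formal negative charge. C8-C3 rises to a double bond, and C3-C9 drops to a single bond. C9 is now the stereocentre, bearing its hydrogen and the azide group, while C8 is an alkene carbon bearing one hydrogen.

All energies are electronic energies in the gas phase; a reaction energy is the difference between the reactant and the product, each at its lowest located minimum; the geometries come from B3LYP-D3(BJ)/def2-SVP and stay the same at both levels. This step's reaction energy is -0.6 kcal/mol at M06-2X/def2-TZVP and -0.5 kcal/mol at ωB97M-V/def2-TZVP: the reaction energy shifts by +0.1 kcal/mol. Among the 108 steps counted for this class, the median shift is -0.7 kcal/mol and eight of ten fall between -1.0 kcal/mol and -0.1 kcal/mol; not among those counted, this step lies over that span. For a further step in this class, the estimate of the reaction energy at ωB97M-V/def2-TZVP is the value at M06-2X/def2-TZVP less 0.7 kcal/mol, with a margin of 0.6 kcal/mol (how far the span above reaches from its median); the margin is on the shift between the two levels alone, not on how accurate either level is. Worked on this step, -0.6 kcal/mol less 0.7 kcal/mol makes -1.3 kcal/mol, where ωB97M-V/def2-TZVP gives -0.5 kcal/mol; the difference, 0.8 kcal/mol, is outside the margin.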